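`C[B:3](C)[C@H:5]1[CH:4]=[CH:1][CH:7]=[C:9]1c1ccncc1`

Which bond has to be made and which has to be broken among B3, C4 and C5? You can read that off the reaction as drawn: `C[B:3](C)[C@H:5]1[CH:4]=[CH:1][CH:7]=[C:9]1c1ccncc1>>C[B:3](C)[C@@H:4]1[CH:5]=[C:9](c2ccncc2)[CH:7]=[CH:1]1`. The step drawn here, read from left to right, is a [1,5]-sigmatropic shift of a boryl group around a cyclopentadiene ring.

The bond to be made is B3-C4, and the bond to be broken is B3-C5. What is the reactant? It is a cyclopentadiene: a five-membered carbon ring, with C5, C4, C1, C7 and C9 in that order around it. Which ring atom is saturated? That is C5, which bears one hydrogen and the boron atom B3. The two double bonds of the ring are C4-C1 and C7-C9. What does the boron carry? Two methyl groups, so B3 has three carbon neighbours in all, with C5 as the third. What else sits on the ring? C9 bears a pyridine ring, joined through the carbon across from its nitrogen, while C4, C1 and C7 each bear one hydrogen.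

Now, what must the ring do when the boron passes from C5 to its neighbour C4? You can see four ring bonds change order in the same step. C5-C9 rises to a double bond, and so does C1-C7. C4-C1 drops to a single bond, and so does C7-C9. The new saturated ring atom in the product is C4, which bears one hydrogen and the dimethylboryl group, and C5 keeps its hydrogen as a doubly bonded ring carbon.

The geometries come from B3LYP-D3(BJ)/def2-SVP; the barriers, electronic energies in the gas phase, count from the reactant at its lowest located minimum. This step's barrier is 5.3 kcal/mol at B3LYP-D3(BJ)/def2-SVP and 4.2 kcal/mol at ωB97M-V/def2-TZVP: it moves by -1.1 kcal/mol. Eight of ten of the 44 steps of its class computed alike show a move between -2.3 kcal/mol and -0.5 kcal/mol, with a median of -1.2 kcal/mol: this step lies inside that span. What to allow for on a next step of this class computed alike: 1.1 kcal/mol around the barrier at B3LYP-D3(BJ)/def2-SVP with the class's median added, as in eight of ten or more of these steps. This step's own sum, 4.1 kcal/mol, misses its barrier at ωB97M-V/def2-TZVP by 0.1 kcal/mol: within the allowance; without the median added the miss is 1.1 kcal/mol; this step is itself among the 44 steps counted.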